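A: How high is the barrier of this step, and how far does the number differ from one level of theory to another?

B: Start with the structures as drawn, before any energy: `C[CH2:3][OH:9].Clc1cccc([N:2]=[CH2:6])c1>>C[CH:3]=[O:9].Clc1cccc([NH:2][CH3:6])c1`. In the alcohol, C3 carries a methyl group, the oxygen O9 and the hydrogen H3, with one further hydrogen beside them, and O9 carries H9. In the imine, N2 carries a benzene ring whose chlorine stands meta to N2, and C6 is a methylene end joined to N2 by a double bond. On the right, the former H9 is bonded to N2 and the former H3 to C6. Two bonds form, H9-N2 and H3-C6, and two break, O9-H9 and H3-C3. C3-O9 rises to a double bond, and C6-N2 drops to a single bond.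

The step drawn here, read from left to right, is an uncatalysed transfer of two hydrogens from an alcohol to an imine.

The saddle point and the minima on both sides were optimised at B3LYP-D3(BJ)/def2-SVP, and every other level here is a single point on those geometries. What does that leave open? How high does the saddle point stand above the separated molecules, what lies between the two sides, and what does each level make of these two quantities?

Now to the energies. Unless something else is named, an energy here is an electronic energy at B3LYP-D3(BJ)/def2-SVP in the gas phase and a barrier is counted from the separated molecules. At the geometry's own level, the calculation arrives at a barrier of 15.7 kcal/mol in electronic energy above the separated molecules at B3LYP-D3(BJ)/def2-SVP in the gas phase. Beside it stands a reaction energy of -15.4 kcal/mol in electronic energy between the separate, relaxed molecules of the two sides at B3LYP-D3(BJ)/def2-SVP in the gas phase.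

Begin with the basis sets. B3LYP-D3(BJ)/def2-TZVP keeps the functional and exchanges the basis set. This step then has a barrier of 21.7 kcal/mol in electronic energy above the separated molecules at B3LYP-D3(BJ)/def2-TZVP//B3LYP-D3(BJ)/def2-SVP in the gas phase. For the two sides there is a reaction energy of -12.9 kcal/mol in electronic energy between the separate, relaxed molecules of the two sides at B3LYP-D3(BJ)/def2-TZVP//B3LYP-D3(BJ)/def2-SVP in the gas phase. How large is the shift? Set against B3LYP-D3(BJ)/def2-SVP, B3LYP-D3(BJ)/def2-TZVP//B3LYP-D3(BJ)/def2-SVP raises the barrier, counted from the separated molecules, by 6.0 kcal/mol; both barriers are in electronic energy in the gas phase.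

What about B3LYP/6-31G(d)? Its result for the saddle point is a barrier of 24.0 kcal/mol in electronic energy above the separated molecules at B3LYP/6-31G(d)//B3LYP-D3(BJ)/def2-SVP in the gas phase. The two sides come out with a reaction energy of -14.0 kcal/mol in electronic energy between the separate, relaxed molecules of the two sides at B3LYP/6-31G(d)//B3LYP-D3(BJ)/def2-SVP in the gas phase. Again we ask for the shift. Set against B3LYP-D3(BJ)/def2-SVP, B3LYP/6-31G(d)//B3LYP-D3(BJ)/def2-SVP raises the barrier, counted from the separated molecules, by 8.3 kcal/mol; both barriers are in electronic energy in the gas phase.

Now turn to the functionals. PBE0-D3(BJ)/def2-SVP exchanges the functional and keeps the basis set of the geometry's level. The step now shows a barrier of 13.8 kcal/mol in electronic energy above the separated molecules at PBE0-D3(BJ)/def2-SVP//B3LYP-D3(BJ)/def2-SVP in the gas phase. Next comes a reaction energy of -16.4 kcal/mol in electronic energy between the separate, relaxed molecules of the two sides at PBE0-D3(BJ)/def2-SVP//B3LYP-D3(BJ)/def2-SVP in the gas phase. And the shift? Set against B3LYP-D3(BJ)/def2-SVP, PBE0-D3(BJ)/def2-SVP//B3LYP-D3(BJ)/def2-SVP lowers the barrier, counted from the separated molecules, by 1.9 kcal/mol; both barriers are in electronic energy in the gas phase.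

There remains M06-2X/def2-TZVP. For the saddle point we have a barrier of 26.9 kcal/mol in electronic energy above the separated molecules at M06-2X/def2-TZVP//B3LYP-D3(BJ)/def2-SVP in the gas phase. The two sides stand at a reaction energy of -11.8 kcal/mol in electronic energy between the separate, relaxed molecules of the two sides at M06-2X/def2-TZVP//B3LYP-D3(BJ)/def2-SVP in the gas phase. One shift is still open. Set against B3LYP-D3(BJ)/def2-SVP, M06-2X/def2-TZVP//B3LYP-D3(BJ)/def2-SVP raises the barrier, counted from the separated molecules, by 11.2 kcal/mol; both barriers are in electronic energy in the gas phase.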